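`C/[CH:5]=[CH:6]\[CH:9]=[CH2:2].COC(=O)C[CH:1]=[O:7]`

Look at the ring of six reacting atoms in which the bonds change, C1, O7, C5, C6, C9 and C2, and find them in the reaction as drawn: `C/[CH:5]=[CH:6]\[CH:9]=[CH2:2].COC(=O)C[CH:1]=[O:7]>>COC(=O)C[C@H:1]1[CH2:2][CH:9]=[CH:6][C@H:5](C)[O:7]1`.

The step drawn here, read from left to right, is a hetero-Diels-Alder reaction of a diene with a heterodienophile.

What can you read off the structures? The diene `[CH2:2]=[CH:9]/[CH:6]=[CH:5]\C` carries a methyl group on C5, and the aldehyde `COC(=O)C[CH:1]=[O:7]` carries, on C1, a methylene that leads to the ester group. Two bonds form, C2-C1 and C5-O7. C1-O7 drops to a single bond, C2-C9 drops to a single bond, C6-C5 drops to a single bond, and C9-C6 rises to a double bond. The transition state on this path is endo.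

So how high is the barrier? And which barrier do you mean, when one saddle point can be quoted as several numbers, all of them correct? Counted from where? Computed how?

For a start, unless something else is named, barriers are counted from the separated molecules and given in electronic energy, in the gas phase, at ωB97M-V/def2-TZVP//B3LYP-D3(BJ)/def2-SVP. The saddle point then stands at a 25.9 kcal/mol barrier at ωB97M-V/def2-TZVP//B3LYP-D3(BJ)/def2-SVP in the gas phase, in electronic energy, above the separated molecules.

But do your two molecules go straight from separation to the saddle point? They can meet in a complex, and that minimum is a starting point of its own. Count from there, and the calculation gives a 29.2 kcal/mol barrier at ωB97M-V/def2-TZVP//B3LYP-D3(BJ)/def2-SVP in the gas phase, in electronic energy, above the complex of the two partners.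

Now ask the same thing at the level of the geometries: how far apart do the two zeros lie? Counted from the complex of the two partners the barrier in electronic energy at B3LYP-D3(BJ)/def2-SVP in the gas phase is 5.3 kcal/mol higher than counted from the separated molecules. One caution: in a basis of this size each partner borrows the other's basis functions once the two are close, which lowers the complex and the transition state by a few kcal/mol against the separated molecules (basis-set superposition).

Next, hold the geometries fixed and change the method alone. What becomes of the number? With the saddle point and the minima on both sides kept as optimised at B3LYP-D3(BJ)/def2-SVP, the barrier in electronic energy above the separated molecules in the gas phase comes to 19.8 kcal/mol at B3LYP-D3(BJ)/def2-SVP, 21.7 kcal/mol at PBE0-D3(BJ)/def2-TZVP, 26.0 kcal/mol at ωB97X-D/6-311+G(d,p), 23.8 kcal/mol at ωB97X-D/def2-SVP and 25.9 kcal/mol at ωB97M-V/def2-TZVP.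

How does each of these stand against the level that made the geometries? Take them one at a time. With B3LYP-D3(BJ)/def2-SVP as the reference, PBE0-D3(BJ)/def2-TZVP//B3LYP-D3(BJ)/def2-SVP gives a barrier, counted from the separated molecules, that is 1.9 kcal/mol higher, in electronic energy in the gas phase. Next, with B3LYP-D3(BJ)/def2-SVP as the reference, ωB97X-D/def2-SVP//B3LYP-D3(BJ)/def2-SVP gives a barrier, counted from the separated molecules, that is 4.0 kcal/mol higher, in electronic energy in the gas phase. Then, with B3LYP-D3(BJ)/def2-SVP as the reference, ωB97X-D/6-311+G(d,p)//B3LYP-D3(BJ)/def2-SVP gives a barrier, counted from the separated molecules, that is 6.2 kcal/mol higher, in electronic energy in the gas phase.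

What happens when you surround the molecules with a continuum? You have two solvents here, each with two models, so take the first solvent. The barrier, counted from the separated molecules, rises by 1.1 kcal/mol on the way from the gas phase into a conductor-like polarizable continuum model of toluene, at B3LYP-D3(BJ)/def2-SVP, in electronic energy, and the barrier, counted from the separated molecules, rises by 1.4 kcal/mol on the way from the gas phase into the SMD (solvation model based on density) continuum model of toluene, at B3LYP-D3(BJ)/def2-SVP, in electronic energy. Now take the second solvent. The barrier, counted from the separated molecules, rises by 1.9 kcal/mol on the way from the gas phase into a conductor-like polarizable continuum model of acetonitrile, at B3LYP-D3(BJ)/def2-SVP, in electronic energy, and the barrier, counted from the separated molecules, rises by 2.1 kcal/mol on the way from the gas phase into the SMD (solvation model based on density) continuum model of acetonitrile, at B3LYP-D3(BJ)/def2-SVP, in electronic energy.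

Where does the step lead? The path has a reaction energy of -26.3 kcal/mol at ωB97M-V/def2-TZVP//B3LYP-D3(BJ)/def2-SVP in the gas phase, in electronic energy, between the minima at the two ends of the path. It also has a reaction energy of -23.1 kcal/mol at B3LYP-D3(BJ)/def2-SVP in the gas phase, in electronic energy, between the minima at the two ends of the path.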